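The forecaster in this case saw the structures at both ends of the step, the bonds that change, the level of theory and the medium, and it saw no number of the calculation. No geometry, energy, bond order or charge was open to it.

The step as drawn is `CCCC[C:8](C)=[O+:1][BH3-:6]>>CCCC[C@@H:8](C)[O:1][BH2:6]`. As drawn, from left to right, this step is a hydride shift from boron to carbon in the Lewis adduct of a borane and a carbonyl compound. O1 carries a positive formal charge and is bound to B6, which carries a negative formal charge and three hydrogens, H6 among them. C8 bears a methyl group and a butyl chain and is double-bonded to O1. H6-C8 forms, B6-H6 breaks, and C8-O1 drops to a single bond. The drawn product is neutral, with a stereocentre at C8.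

The forecaster reasoned that coordination at oxygen would polarize the carbonyl group and make C8 a good hydride acceptor. It argued that the transfer should still cost something, since the hydride would have to travel some distance while the boron-oxygen link became covalent. The forecaster thought the methyl and butyl groups would raise the barrier a little. It weighed these effects to reach one figure for the barrier.

The forecaster expected the step to be strongly downhill, since a strong carbon-hydrogen bond and a strong boron-oxygen bond would form at the cost of a weaker boron-hydrogen bond and the carbonyl pi bond. It argued that this driving force should pull the transition state toward the reactant side. The forecaster concluded that the transition state would be early, with the boron-hydrogen bond only modestly stretched and the new carbon-hydrogen bond still long. It guessed a length for each of these two bonds, and it expected the forming bond to be clearly longer than the breaking one.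

Unless something else is named, an energy here is a free energy (harmonic, 1 M) at ωB97M-V/def2-TZVP on geometries from B3LYP-D3(BJ)/def2-SVP in the gas phase, and a barrier is counted from the reactant at its lowest located minimum. For the transfer of H6 from B6 to C8, the calculation arrives at a barrier of 14.3 kcal/mol in free energy (harmonic, 1 M) above the reactant at its lowest located minimum at ωB97M-V/def2-TZVP//B3LYP-D3(BJ)/def2-SVP in the gas phase. The blind forecast of 14.0 kcal/mol for the barrier in free energy (harmonic, 1 M) above the reactant at its lowest located minimum at ωB97M-V/def2-TZVP//B3LYP-D3(BJ)/def2-SVP in the gas phase came out 0.3 kcal/mol too low, which counts as a hit. For the step as a whole, it has a reaction energy of -29.4 kcal/mol in free energy (harmonic, 1 M) between the separate, relaxed molecules of the two sides at ωB97M-V/def2-TZVP//B3LYP-D3(BJ)/def2-SVP in the gas phase. Along the way, the path has a single stage.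

How far has H6 travelled at the saddle point? On the carbon side, the path ends with H6-C8 measuring 1.10 Å at the product end of the path, and its saddle point has H6-C8 measuring 2.16 Å at the transition state. The forecast of 1.45 Å for H6-C8 came out 0.71 Å too short. The boron side is the next question. The path starts with B6-H6 measuring 1.23 Å at the reactant end of the path and reaches the saddle point with B6-H6 measuring 1.23 Å at the transition state. The forecast of 1.35 Å for B6-H6 came out 0.12 Å too long.

What remains is the electronic look of the saddle point. Bond orders are Wiberg bond orders in the IAO basis and charges are IAO charges, at B3LYP-D3(BJ)/def2-SVP. The calculation assigns a charge of 0.41 e on C8 at the reactant end of the path, a charge of -0.27 e on B6 and a charge of -0.04 e on H6. The optimised saddle point has a charge of 0.47 e on C8 at the transition state, a charge of -0.20 e on B6 and a charge of -0.03 e on H6. The two bonds drawn as forming and breaking show an H6-C8 bond order of 0.04 and a B6-H6 bond order of 0.91. The two bonds at O1 show a C8-O1 bond order of 1.51 and a B6-O1 bond order of 0.50. H6-C8 stands at 2% of its change in bond order, and B6-H6 stands at 5% of its change in bond order. On average the two forming and breaking bonds stand at 4% of their change in bond order. At the transition state, B6-H6 and H6-C8 are about equally far along. The blind forecast that the transition state would be early holds: the saddle point is early.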